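`O=[N+]([O-])/[CH:6]=[CH:1]/[CH:5]=[CH2:2].Fc1c(F)c(F)c(C[CH:4]=[O:3])c(F)c1F`

In both reactions the nitro group sits on C6, one end of the diene `[CH2:2]=[CH:5]/[CH:1]=[CH:6]/[N+](=O)[O-]`, and the other end, C2, is a methylene end. The aldehyde partner brings C4 and O3, and C4 carries a hydrogen and a methylene group that links it to an aryl ring. The pentafluorophenyl member is drawn as `O=[N+]([O-])/[CH:6]=[CH:1]/[CH:5]=[CH2:2].Fc1c(F)c(F)c(C[CH:4]=[O:3])c(F)c1F>>O=[N+]([O-])[C@@H:6]1[CH:1]=[CH:5][CH2:2][C@@H:4](Cc2c(F)c(F)c(F)c(F)c2F)[O:3]1`, and the 3,5-difluorophenyl member as `O=[N+]([O-])/[CH:6]=[CH:1]/[CH:5]=[CH2:2].Fc1cc(F)cc(C[CH:4]=[O:3])c1>>O=[N+]([O-])[C@H:6]1[CH:1]=[CH:5][CH2:2][C@H:4](Cc2cc(F)cc(F)c2)[O:3]1`. Two bonds form, C2-C4 and C6-O3. The reacting atoms form a ring of six atoms, and the transition state is exo in both members. In the same step C4-O3 drops to a single bond, C2-C5 and C1-C6 drop to single bonds, and C5-C1 rises to a double bond.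

The one change lies in the aryl ring, which has five fluorines in one member and two in the other. That ring stands on no atom that gains a bond but on an atom next to one: the methylene carbon lies between the ring and C4.

The forecaster reasoned that fluorine on the ring would pull electron density out of C4 and make that carbon more electrophilic. It reasoned that the same pull should make the lone pair of O3 less available to C6. The forecaster expected these two effects to largely cancel, and it thought the methylene would attenuate both. It also expected a slight repulsion from the ortho fluorines of the pentafluorophenyl ring. The forecaster concluded that the two barriers would be about the same, and it expected the pentafluorophenyl member to have the marginally higher one.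

Here the level is ωB97M-V/def2-TZVP//B3LYP-D3(BJ)/def2-SVP in the gas phase, energies are told in electronic energy and a barrier is measured from the separated molecules, save where something else is named. The blind forecast that the two barriers would come out about the same does not hold: the barrier in electronic energy above the separated molecules at ωB97M-V/def2-TZVP//B3LYP-D3(BJ)/def2-SVP in the gas phase for the 3,5-difluorophenyl member, 26.2 kcal/mol, is lower than that for the pentafluorophenyl member, 27.4 kcal/mol. On the size of the gap, the blind forecast of 0.7 kcal/mol for the gap between the two barriers in electronic energy above the separated molecules at ωB97M-V/def2-TZVP//B3LYP-D3(BJ)/def2-SVP in the gas phase came out 0.5 kcal/mol too small. In the calculation, the barrier in electronic energy above the separated molecules at ωB97M-V/def2-TZVP//B3LYP-D3(BJ)/def2-SVP in the gas phase of the pentafluorophenyl member lies 1.2 kcal/mol above that of the 3,5-difluorophenyl member.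

The bond orders are of Wiberg's kind, in the IAO basis, at B3LYP-D3(BJ)/def2-SVP. At the saddle point the questions concern the two new bonds, C2-C4 at the carbon that bears the methylene link and C6-O3 at the carbon that bears the nitro group. The two members are about the same in the C2-C4 distance, the C6-O3 distance, the share of its change in bond order that C2-C4 has made and the share of its change in bond order that C6-O3 has made, all at the transition state. Along the path, the transition state is central in both members. At the end of the step, the reaction energy in electronic energy between the separate, relaxed molecules of the two sides at ωB97M-V/def2-TZVP//B3LYP-D3(BJ)/def2-SVP in the gas phase for the 3,5-difluorophenyl member, -33.3 kcal/mol, and that for the pentafluorophenyl member, -33.4 kcal/mol, are about the same. With the energies taken at the level of the optimised geometries, the barrier in electronic energy above the separated molecules at B3LYP-D3(BJ)/def2-SVP in the gas phase for the 3,5-difluorophenyl member, 20.4 kcal/mol, and that for the pentafluorophenyl member, 20.9 kcal/mol, are about the same.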